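`CC[S@@:1](=O)C(F)F.Clc1ccc([C:3](=[O:8])[O:7][OH:9])cc1`

What sits on the reacting atoms? The sulfur S1 of `CC[S@@:1](=O)C(F)F` bears three groups as drawn: an ethyl group, joined through its methylene carbon; a difluoromethyl group, whose carbon carries two fluorine atoms and one hydrogen; and one oxygen joined by a double bond. That oxygen carries no label. The sulfur is drawn with a defined configuration.

What sits on the reacting atoms of the other reactant? In `Clc1ccc([C:3](=[O:8])[O:7][OH:9])cc1` the carbonyl carbon C3 stands on a benzene ring, and the ring carries a chlorine atom at the position opposite C3. C3 is doubly bonded to O8 and singly bonded to O7. O7 is joined to O9, and O9 is joined to H9, so the peroxy chain ends in a hydroxyl group made of O9 and H9.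

What does the whole change look like as drawn? The reaction runs `CC[S@@:1](=O)C(F)F.Clc1ccc([C:3](=[O:8])[O:7][OH:9])cc1>>CC[S@@:1](=O)(C(F)F)=[O:9].Clc1ccc([C:3]([OH:8])=[O:7])cc1`.

The step drawn here, read from left to right, is an oxidation of a sulfoxide to a sulfone by a peracid.

Which bonds form and which break? Two bonds form: S1-O9 and H9-O8. Two bonds break: O9-H9 and O9-O7. O9 thus passes from the peroxy chain to the sulfur, and H9 passes from O9 to O8.

What becomes of the two oxygens on C3? The acid formed is `Clc1ccc([C:3]([OH:8])=[O:7])cc1`, in which O8 carries the former H9 and O7 has lost its link to O9. C3-O8 drops to a single bond. O7-C3 rises to a double bond. The two oxygens on C3 have thus traded places as drawn: the former carbonyl oxygen is now the hydroxyl oxygen, and the former peroxy oxygen is now the carbonyl oxygen.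

What becomes of the sulfur? The sulfone is `CC[S@@:1](=O)(C(F)F)=[O:9]`, where S1 still bears the ethyl group, the difluoromethyl group and its unlabelled oxygen, and O9 stands on it as a second doubly bonded oxygen. The benzene ring and its chlorine atom stay as drawn in the acid, and the bond from C3 to the ring stays as well.

Which atoms does the step touch, then? Six named atoms take part: S1, O9, H9, O8, O7 and C3.

How far have these bonds come at the saddle point?

A bond's progress is the share made of its change in Wiberg bond order from end to end of the path; the energies, electronic, in the gas phase, at B3LYP-D3(BJ)/def2-SVP, count from the complex of the two partners. This step's barrier is 16.1 kcal/mol and its reaction energy -60.8 kcal/mol. The saddle point has S1-O9 at 2.08 Å (bond order 0.36), H9-O8 at 1.63 Å (bond order 0.15), O9-H9 at 1.01 Å (bond order 0.71) and O9-O7 at 1.80 Å (bond order 0.51). There the four forming and breaking bonds have come 25% of their way on the mean; in its class, 47 steps computed alike, the median is 24% and eight of ten lie between 21% and 26%: this step lies at the upper edge of that span, within a point of its end. Halved at the median of their reaction energies, -64.1 kcal/mol, these steps show a median of 23% at the saddle points of the more downhill half and of 25% in the other half: 2 points apart, the more downhill half the less far along, but step by step the tie is weak (a correlation of +0.46 between reaction energy and progress; under +0.50): in this class the two halves do not part clearly; this step is of the less downhill half. Its class beside two others computed alike, in the order of their median reaction energies; each gives that median and the median of how far the bonds have come at the saddle points: this step's class, 47 steps: -64.1 kcal/mol, 24%; a four-electron ring opening of a 2H-oxete, 237 steps: -27.4 kcal/mol, 49%; a [2+2] cycloreversion of a beta-lactone to a ketene and a carbonyl compound, 167 steps: +25.3 kcal/mol, 62%. Within 3 points of the median of this step's class: there lie eight of ten or more of its steps, and so much a next step of the class has to allow for. Oxidised sulfur needs a larger basis than def2-SVP. This step's reaction energy is better taken from ωB97M-V/def2-TZVP, which on the same geometries gives -75.3 kcal/mol. At ωB97M-V/def2-TZVP the median reaction energy for this step's class would be about -78 kcal/mol in place of -64.1 kcal/mol.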